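`C[C:9]1(C)[C:1](=O)[O:2][C@@H:8]1c1ccccc1Cl`

I read the groups first. C9 carries two methyl groups. It is bonded to C1 and to C8. C8 carries one hydrogen and an aryl ring with a chlorine ortho to the point of attachment. C1 is a carbonyl carbon, and it is bonded to O2. O2 closes back onto C8. The drawn lactone has a four-membered ring. That gives me the step: `C[C:9]1(C)[C:1](=O)[O:2][C@@H:8]1c1ccccc1Cl>>C[C:9](C)=[CH:8]c1ccccc1Cl.O=[C:1]=[O:2]`. As drawn, from left to right, this step is a loss of carbon dioxide from a beta-lactone ([2+2] cycloreversion to an alkene). C9-C1 breaks. C8-O2 breaks. C9-C8 rises to a double bond, and O2-C1 rises to a double bond. C1 leaves with both its oxygens.

What would a forecaster make of this from the structures alone? The forecaster reasoned that nothing new forms between the fragments, so one transition state should be passed with no intermediate. The forecaster reasoned that C8-O2 should loosen first. The aryl ring should delocalise positive character on C8. O2 should spread negative character over the ester group. C9-C1 was expected to stretch subsequently, with the two methyl groups supporting C9. The forecaster judged that the transition state should lie roughly midway along the path. The forecaster argued that two strong bonds would be breaking with only partial compensation. The aryl ring at C8 and the methyl groups at C9 should reduce that cost somewhat.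

I follow the path now. The level is B3LYP-D3(BJ)/def2-SVP in the gas phase and the energies are given in electronic energy, unless something else is named; a barrier is counted from the minimum at the reactant end of the path. By bond order is meant the Wiberg bond order in the IAO basis, by charge the IAO charge. I take C8-O2 and C9-C1 here. At 27% of the stretch of the path in which the bonds change the electronic energy at B3LYP-D3(BJ)/def2-SVP in the gas phase is 28.7 kcal/mol above the minimum at the reactant end of the path, with C9-C1 at 1.54 Å (bond order 0.87), C8-O2 at 1.96 Å (0.60).

Where does the transition state lie? The transition state comes at 56% of the stretch of the path in which the bonds change. The blind forecast that the transition state would be central holds: judged by how far the bond changes have come, the transition state is central. What do the two bonds look like there? At 56% of the stretch of the path in which the bonds change the electronic energy at B3LYP-D3(BJ)/def2-SVP in the gas phase is 40.3 kcal/mol above the minimum at the reactant end of the path, with C9-C1 at 1.74 Å (bond order 0.59), C8-O2 at 2.23 Å (0.17). The climb comes out as a barrier in electronic energy above the minimum at the reactant end of the path at B3LYP-D3(BJ)/def2-SVP in the gas phase that comes to 40.3 kcal/mol. Beside it stands a barrier in electronic energy above the minimum at the reactant end of the path at ωB97M-V/def2-TZVP//B3LYP-D3(BJ)/def2-SVP in the gas phase that comes to 46.6 kcal/mol. On the height of the climb, the blind forecast of 33.0 kcal/mol for the barrier in electronic energy above the minimum at the reactant end of the path at B3LYP-D3(BJ)/def2-SVP in the gas phase lies 7.3 kcal/mol under the calculated value.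

Do C8-O2 and C9-C1 change together or one after the other? C8-O2 reaches half of its change at 40% of the stretch of the path in which the bonds change, and C9-C1 reaches half of its change at 63% of that stretch. As for the sequence, the blind forecast that C8-O2 would change before C9-C1 along the path holds: along the path C8-O2 changes before C9-C1. The forecast that the path would run in one stage holds: the path has a single stage.

I return to C9-C1 and C8-O2. At 96% of the stretch of the path in which the bonds change the electronic energy at B3LYP-D3(BJ)/def2-SVP in the gas phase is 13.6 kcal/mol above the minimum at the reactant end of the path, with C9-C1 at 2.22 Å (bond order 0.10), C8-O2 at 2.43 Å (0.02). At 96% of that stretch the path is not yet at its end: the energy there lies 26.9 kcal/mol above the minimum at the product end of the path. The calculation gives a reaction energy of -13.3 kcal/mol in electronic energy between the minima at the two ends of the path at B3LYP-D3(BJ)/def2-SVP in the gas phase.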